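`Clc1ccccc1[N:7]=[N+:5]=[N-:6].C[C:2]#[CH:9]`

Two bonds have to be made, N7-C9 and N6-C2. Nothing has to be broken outright in the drawing: N5-N6 and C9-C2 stay joined on both sides. A claim like that deserves checking against the structures, so here is the step as drawn: `Clc1ccccc1[N:7]=[N+:5]=[N-:6].C[C:2]#[CH:9]>>C[c:2]1[n:6][n:5][n:7](-c2ccccc2Cl)[cH:9]1`.

The step drawn here, read from left to right, is a 1,3-dipolar cycloaddition of an azide to an alkyne.

What does the drawing itself vouch for? N7 carries the chlorophenyl ring, and the chlorine sits on the ring carbon next to the one bonded to N7. N5 stands between N7 and N6, and N6 is the terminal nitrogen of the azide. In the azide as drawn, N5 carries a positive formal charge and N6 a negative one; the product is drawn with neither. C2 bears the methyl group, C9 bears the hydrogen, and C9-C2 is drawn as a triple bond. The two alkyne carbons are therefore different ends. The pairing followed here is N7 with C9 and N6 with C2.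

The product is drawn with a five-membered ring of three nitrogens and two carbons. Going round it, the atoms read N7, N5, N6, C2, C9, and C9 closes back onto N7. The chlorophenyl ring stays on N7, and the methyl group stays on C2.

Every number needs its terms: energies are given in electronic energy at B3LYP-D3(BJ)/def2-SVP in the gas phase and a barrier is counted from the complex of the two partners, unless something else is named, and the bond orders are of Wiberg's kind, in the IAO basis. Along the path the bonds change in one stage.

Take N7 and C9, with N6 and C2: how far apart do they stand, and at what energy? The point at 4% of the stretch of the path in which the bonds change has an electronic energy at B3LYP-D3(BJ)/def2-SVP in the gas phase of 14.3 kcal/mol above the complex of the two partners, with 2.43 Å for N7-C9 (bond order 0.08), 2.50 Å for N6-C2 (0.08).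

Where does the transition state lie on that stretch? 31% of the stretch of the path in which the bonds change lies before the transition state.

Measured by N7-C9 and N6-C2 themselves, where does it stand? The two forming bonds have made 23% of their change in bond order at the transition state, on average: by that measure (under 40% early, over 60% late) it is early; where it lies on the way, in per cent of the stretch, is another measure.

And how high is that saddle point? The calculation finds a barrier that comes to 20.6 kcal/mol above the complex of the two partners, in electronic energy at B3LYP-D3(BJ)/def2-SVP in the gas phase. Beside it stands a barrier that comes to 24.1 kcal/mol above the complex of the two partners, in electronic energy at ωB97M-V/def2-TZVP//B3LYP-D3(BJ)/def2-SVP in the gas phase.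

What do N7-C9 and N6-C2 show once the saddle point is passed? The point at 52% of the stretch of the path in which the bonds change has an electronic energy at B3LYP-D3(BJ)/def2-SVP in the gas phase of 13.9 kcal/mol above the complex of the two partners, with 1.99 Å for N7-C9 (bond order 0.54), 1.88 Å for N6-C2 (0.62). From the point at 52% of that stretch the energy has 78.0 kcal/mol yet to fall to the minimum at the product end of the path. The calculation gives a reaction energy of -64.1 kcal/mol between the minima at the two ends of the path, in electronic energy at B3LYP-D3(BJ)/def2-SVP in the gas phase.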